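`COc1ccc([C:7]2=[C:2](C#N)[C@H:5]3O[C@@H:3]2[CH:9]=[CH:8]3)cc1`

A cyano group sits on C2 and a para-methoxyphenyl group on C7 in the step drawn as `COc1ccc([C:7]2=[C:2](C#N)[C@H:5]3O[C@@H:3]2[CH:9]=[CH:8]3)cc1>>COc1ccc([C:7]#[C:2]C#N)cc1.o1[cH:5][cH:8][cH:9][cH:3]1`. As drawn, from left to right, this step is a retro-Diels-Alder loss of an alkyne from a 7-oxanorbornadiene to a furan.

What is the reactant `COc1ccc([C:7]2=[C:2](C#N)[C@@H:5]3[CH:8]=[CH:9][C@H:3]2O3)cc1`? It is a bicyclic molecule with a double bond between C7 and C2. C7 is also bonded to C3, and C2 to C5. C3 and C5 each bear one hydrogen, and a single oxygen bridges these two carbons. A second two-carbon bridge links them as well: C9 stands on C3, C8 stands on C5, and a double bond joins C9 and C8.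

What stands on the product side? The alkyne `COc1ccc([C:7]#[C:2]C#N)cc1` is built from C7, C2 and the two groups they carry. The furan `[cH:9]1[cH:8][cH:5]o[cH:3]1` is a five-membered ring of one oxygen and four carbons. C5 and C3 are its two carbons bonded to oxygen, and C8 and C9 are the two carbons between them.

Which bonds are gone? C5-C2 breaks, and C3-C7 breaks. These two bonds are the links between the atoms of the alkyne and the atoms of the furan.

Which bonds are new? No pair of atoms that stood apart in the reactant becomes bonded. The change lies in the bonds between atoms already joined. C7-C2 rises to a triple bond. In the Kekulé drawing of the furan, C5-C8 rises to a double bond, C9-C3 rises to a double bond, and C8-C9 drops to a single bond.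

The geometries come from B3LYP-D3(BJ)/def2-SVP and stay the same at both levels; the energies are electronic, in the gas phase; by reaction energy is meant the difference between the separate, relaxed molecules of the two sides. From B3LYP/def2-SVP to B3LYP-D3(BJ)/def2-SVP this step's reaction energy goes from 3.8 kcal/mol to 13.2 kcal/mol: a shift of +9.4 kcal/mol. In this class, with 242 steps counted, the shift has a median of +7.0 kcal/mol, eight of ten from +5.5 kcal/mol to +10.2 kcal/mol; this step, one of those counted, lies inside that span. For a further step of this class, the class's rule gives its reaction energy at B3LYP-D3(BJ)/def2-SVP as the one at B3LYP/def2-SVP plus 7.0 kcal/mol; the margin is 3.2 kcal/mol, that span's farthest reach from its median; that margin is on the change of level alone. This step by the rule: 3.8 kcal/mol plus 7.0 kcal/mol comes to 10.8 kcal/mol, where B3LYP-D3(BJ)/def2-SVP gives 13.2 kcal/mol; 2.4 kcal/mol apart, inside the margin.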